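`COc1cccc[c:1]1[C:4](=O)[N:5]=[N+:6]=[N-:2]>>COc1cccc[c:1]1[N:5]=[C:4]=O.[N:6]#[N:2]`

`N#Cc1cc[c:1]([C:4](=O)[N:5]=[N+:6]=[N-:2])cc1>>N#Cc1cc[c:1]([N:5]=[C:4]=O)cc1.[N:6]#[N:2]`

The two reactions shown share their class: either one, taken from left to right as drawn, is a Curtius rearrangement.

The single change between the two structures is the aryl group on C4: a 2-methoxyphenyl ring in the 2-methoxyphenyl member, a 4-cyanophenyl ring in the 4-cyanophenyl member. Left-hand side of each reaction: one molecule, an acyl azide, with ring carbon C1 bonded to carbonyl carbon C4, and C4 bonded to the azide chain N5, N6, N2. Right-hand side of each: two molecules, an aryl isocyanate and dinitrogen, the latter made of N6 and N2.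

Bond changes, the same for both members. C1-N5 forms, a new bond. C1-C4 breaks, and N5-N6 breaks. C4-N5 is drawn single on the left-hand side and double on the right-hand side. N6-N2 is drawn double on the left-hand side and triple on the right-hand side.

Where the changed group sits: the ring is attached through C1, itself an atom whose bonds change, bonded to C4 on the left-hand side and to N5 on the right-hand side. In the 2-methoxyphenyl member the methoxy group stands on the ring carbon next to C1, on both sides. In the 4-cyanophenyl member the cyano group stands on the ring carbon opposite C1, three ring bonds away from it, on both sides.

One definition serves both members: right-hand side less left-hand side, taken between the separate, relaxed molecules of the two sides; at neither level is a structure relaxed again: reactants and products stand as optimised at B3LYP-D3(BJ)/def2-SVP; a difference of 1.0 kcal/mol or less is too close to call; above that, the lower reaction energy is the more negative or less positive one; what is compared throughout is the electronic reaction energy in the gas phase.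

At B3LYP-D3(BJ)/def2-SVP, -49.5 kcal/mol is computed as the reaction energy of the 2-methoxyphenyl member, -45.1 kcal/mol as that of the 4-cyanophenyl member: a difference of 4.4 kcal/mol, and the 2-methoxyphenyl member lies lower.

For the reaction energy at ωB97M-V/def2-TZVP the calculation returns -59.0 kcal/mol for the 2-methoxyphenyl member and -54.0 kcal/mol for the 4-cyanophenyl member, so that the 2-methoxyphenyl member lies 5.0 kcal/mol lower.

Run the 4-cyanophenyl member's reaction forwards and the 2-methoxyphenyl member's backwards, on paper: the energy of that exchange is the 4-cyanophenyl member's reaction energy less the 2-methoxyphenyl member's.

Putting ωB97M-V/def2-TZVP in place of B3LYP-D3(BJ)/def2-SVP shifts the 2-methoxyphenyl member's reaction energy by -9.5 kcal/mol and the 4-cyanophenyl member's by -8.9 kcal/mol: the difference goes from +4.4 kcal/mol to +5.0 kcal/mol, a change of 0.6 kcal/mol.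

For this class the count runs over 297 pairs, which draw on 203 reactions: signs aside, the median is 9.1 kcal/mol for a reaction energy's shift and 0.2 kcal/mol for a difference's change, and 0.5 kcal/mol bounds the change in eight pairs out of ten; a lower member can be named at B3LYP-D3(BJ)/def2-SVP in 148 pairs: at ωB97M-V/def2-TZVP the same member is lower in 135, the other in none, and the call is too close in 13; that count includes this pair.

For one more pair from the class, carry the difference at B3LYP-D3(BJ)/def2-SVP over unchanged; eight times out of ten the difference at ωB97M-V/def2-TZVP lies within 0.5 kcal/mol of that; the lower member stays the lower in 135 of 148 pairs that can be ranked; single reaction energies are shifted at least twice as much, 9.1 kcal/mol against 0.2 kcal/mol in the median; agreement between the two settings is counted; the accuracy of either level is a separate matter.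

Held against that rule, this pair's difference changes by 0.6 kcal/mol, outside the rule's 0.5 kcal/mol; at B3LYP-D3(BJ)/def2-SVP as at ωB97M-V/def2-TZVP, the lower reaction energy belongs to the 2-methoxyphenyl member.

How often such an estimate holds was counted on some computed cases of the class; for further cases it may hold less often.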